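Question: for the step `C/[C:9](N)=[C:5](/C)N[CH:2]=O>>C[CH:9](N)[C:5]1(C)N[C:2]1=O`, how high is the barrier at the level of the geometry, and what do the other levels give on the same set of optimised structures?

The ring in which the bonds change has four atoms at the saddle point: C2, H2, C9 and C5. It can be read off the structures. In the reactant `C/[C:9](N)=[C:5](/C)N[CH:2]=O` the formyl carbon C2 carries H2 and an oxygen, and it is tied through a nitrogen to C5. C5 in turn is joined to C9 by a double bond, and each of these two carbons bears a methyl group; C9 also bears an amino group. In the product `C[CH:9](N)[C:5]1(C)N[C:2]1=O` the former H2 stands on C9, and C2 is bonded to C5. Three things happen in the same step: C2-H2 breaks, C9-H2 forms, and C5-C2 forms. C5-C9 drops to a single bond. With the nitrogen already linking C2 and C5, the new carbon-carbon bond closes a three-membered ring of the drawn product, made of C5, the nitrogen and the carbonyl carbon C2.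

Two questions are open. How much energy does it take to reach this saddle point? And how much does that number depend on the level chosen for the energy?

An energy needs a convention: barriers are counted from the minimum at the reactant end of the path; unless something else is named they are given in electronic energy, in the gas phase, at B3LYP-D3(BJ)/def2-SVP. The saddle point and the minima on both sides were optimised there, and every other level is a single point on those structures.

At the geometry's own level the calculation finds a barrier of 88.5 kcal/mol in electronic energy above the minimum at the reactant end of the path at B3LYP-D3(BJ)/def2-SVP in the gas phase. The product end of the path has a reaction energy in electronic energy between the minima at the two ends of the path at B3LYP-D3(BJ)/def2-SVP in the gas phase that comes to 31.0 kcal/mol.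

Next comes the first of the two single-point levels, with a barrier of 89.2 kcal/mol in electronic energy above the minimum at the reactant end of the path at M06-2X/def2-TZVP//B3LYP-D3(BJ)/def2-SVP in the gas phase. Against the geometry's own level, going from B3LYP-D3(BJ)/def2-SVP to M06-2X/def2-TZVP//B3LYP-D3(BJ)/def2-SVP, in electronic energy in the gas phase, moves the barrier, counted from the minimum at the reactant end of the path, by 0.7 kcal/mol, which counts as about the same. For the two ends of the path this level yields a reaction energy in electronic energy between the minima at the two ends of the path at M06-2X/def2-TZVP//B3LYP-D3(BJ)/def2-SVP in the gas phase that comes to 27.2 kcal/mol.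

The remaining level has a barrier of 88.7 kcal/mol in electronic energy above the minimum at the reactant end of the path at ωB97M-V/def2-TZVP//B3LYP-D3(BJ)/def2-SVP in the gas phase. It comes with a reaction energy in electronic energy between the minima at the two ends of the path at ωB97M-V/def2-TZVP//B3LYP-D3(BJ)/def2-SVP in the gas phase that comes to 26.6 kcal/mol. As for the shift, going from B3LYP-D3(BJ)/def2-SVP to ωB97M-V/def2-TZVP//B3LYP-D3(BJ)/def2-SVP, in electronic energy in the gas phase, moves the barrier, counted from the minimum at the reactant end of the path, by 0.2 kcal/mol, which counts as about the same.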